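Which bonds have to be made and broken in `CC[N+:5](=[CH2:7])[C-:3](C#N)[C:4](CC#N)=[O:9]>>CC[N:5]1[CH2:7][O:9][C:4](CC#N)=[C:3]1C#N`? C7-O9 forms, and no bond breaks as drawn. What else changes in the drawing? N5-C7 drops to a single bond, C4-O9 drops to a single bond, and C3-C4 rises to a double bond. Now walk along the reactant from C7 through N5, C3 and C4 to O9. Those two atoms are the ends of one chain, so C7-O9 closes a ring. Count the ring in the product and you reach five members. And the formal charges? The reactant has a plus on N5 and a minus on C3; the product has none. C3 keeps its cyano group, C4 its cyanomethyl chain and N5 its ethyl group.

The step drawn here, read from left to right, is a ring closure of an acyl azomethine ylide to a 4-oxazoline.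

You now have three open questions. How high is the saddle point? From which starting point do you count it? What happens to the number when you change the level of theory? Each of them gets its answer in turn.

Settle the convention now: unless something else is named, barriers are counted from the reactant at its lowest located minimum and given in electronic energy, in the gas phase, at ωB97M-V/def2-TZVP//B3LYP-D3(BJ)/def2-SVP. On that count, the ring closure faces a barrier of 8.1 kcal/mol at ωB97M-V/def2-TZVP//B3LYP-D3(BJ)/def2-SVP in the gas phase, in electronic energy, above the reactant at its lowest located minimum.

Where else can the count start? The path has a minimum at its reactant end, and from that point the calculation has a barrier of 8.1 kcal/mol at ωB97M-V/def2-TZVP//B3LYP-D3(BJ)/def2-SVP in the gas phase, in electronic energy, above the minimum at the reactant end of the path.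

Now the level. What does each one give? With the saddle point and the minima on both sides kept as optimised at B3LYP-D3(BJ)/def2-SVP, the barrier in electronic energy above the reactant at its lowest located minimum in the gas phase comes to 10.2 kcal/mol at B3LYP-D3(BJ)/def2-SVP, 9.7 kcal/mol at B3LYP/6-31G(d), 8.8 kcal/mol at PBE0-D3(BJ)/def2-TZVP, 9.1 kcal/mol at ωB97X-D/6-311+G(d,p) and 8.1 kcal/mol at ωB97M-V/def2-TZVP.

How far does each move from the geometry's own level? Take three of them one at a time. Begin here: set against B3LYP-D3(BJ)/def2-SVP, B3LYP/6-31G(d)//B3LYP-D3(BJ)/def2-SVP moves the barrier, counted from the reactant at its lowest located minimum, by 0.5 kcal/mol: the two values count as about the same; both barriers are in electronic energy in the gas phase. Next, set against B3LYP-D3(BJ)/def2-SVP, PBE0-D3(BJ)/def2-TZVP//B3LYP-D3(BJ)/def2-SVP lowers the barrier, counted from the reactant at its lowest located minimum, by 1.4 kcal/mol; both barriers are in electronic energy in the gas phase. And for the third, set against B3LYP-D3(BJ)/def2-SVP, ωB97X-D/6-311+G(d,p)//B3LYP-D3(BJ)/def2-SVP lowers the barrier, counted from the reactant at its lowest located minimum, by 1.1 kcal/mol; both barriers are in electronic energy in the gas phase.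

Where does the step lead? The ring closure shows a reaction energy of 0.1 kcal/mol at B3LYP-D3(BJ)/def2-SVP in the gas phase, in electronic energy, between the minima at the two ends of the path. The step has a reaction energy of -5.9 kcal/mol at ωB97M-V/def2-TZVP//B3LYP-D3(BJ)/def2-SVP in the gas phase, in electronic energy, between the minima at the two ends of the path.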